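`C[C:3]1(C)[O:1][CH:8]=[C:6]1c1ccc(C#N)cc1`

Which bonds among O1, C3, C6 and C8 have to be made and broken in `C[C:3]1(C)[O:1][CH:8]=[C:6]1c1ccc(C#N)cc1>>C[C:3](C)=[C:6](c1ccc(C#N)cc1)[CH:8]=[O:1]`? The step drawn here, read from left to right, is a four-electron ring opening of a 2H-oxete. O1-C3 breaks. C6-C3 rises to a double bond, O1-C8 rises to a double bond, and C8-C6 drops to a single bond. No pair of atoms unbonded in the reactant becomes bonded in the product. The reactant is a four-membered ring of one oxygen and three carbons, with a carbon-carbon double bond inside the ring. In it, O1 is bonded to C3 and C8, C3 carries two methyl groups, C8 carries one hydrogen, and C6 carries a phenyl ring whose cyano group stands para to C6. The product is an alpha,beta-unsaturated aldehyde, with C8 as the aldehyde carbon and O1 as its oxygen, C6 as the alpha carbon and C3 as the beta carbon. The double bond C6-C3 bears four carbon substituents: the two methyl groups on C3, and on C6 the aryl group and the aldehyde group. Reaction energies are differences between the reactant and the product, each at its lowest located minimum; only the level of the energy changes: the geometries are those of B3LYP-D3(BJ)/def2-SVP; all energies are electronic energies in the gas phase. This step's reaction energy is -17.8 kcal/mol at B3LYP-D3(BJ)/def2-SVP and -18.8 kcal/mol at B3LYP-D3(BJ)/def2-TZVP, a shift of -1.0 kcal/mol. Over 319 counted steps of this class, the median shift is -0.9 kcal/mol, with eight of ten between -1.8 kcal/mol and -0.1 kcal/mol; this step is among those counted and lies inside that span. With a further step of this class in hand, the class's rule gives its reaction energy at B3LYP-D3(BJ)/def2-TZVP as the one at B3LYP-D3(BJ)/def2-SVP less 0.9 kcal/mol, with a margin of 0.9 kcal/mol, as far as that span reaches from the median; what the margin covers is the shift's spread among the counted steps, not the error of either level. Applied to this step, the rule turns -17.8 kcal/mol into -18.7 kcal/mol (less 0.9 kcal/mol), where B3LYP-D3(BJ)/def2-TZVP gives -18.8 kcal/mol; 0.1 kcal/mol apart, inside the margin.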